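How high is the barrier when one aromatic ring swings past its neighbour? I want to work through the drawings before I look at any energy. Here is compound P, `CC(C)(O)c1cnn2c(-c3cc[c:1]([F:6])[c:9](-[c:4]4[c:5]([C:3]#N)cnc[n:7]4)[cH:8]3)cnc2n1`, and here is compound Q, `N#[C:17][c:10]1c(NC(=O)c2nc3c(s2)CNCC3)cc[cH:12][c:18]1-[c:16]1[c:13]([F:11])ccc[c:14]1[F:15]`. Each shows the passage of two joined aromatic rings through a common plane. What is alike at the moving part: each axis is a single bond between ring carbons, and each of those carbons has a ring atom on either side, which makes the flanking atoms the ones to watch as the rings swing through. What differs: in compound P the axis joins a benzene ring to a pyrimidine ring, with ring nitrogen N7 bonded to C4, while in compound Q it joins a benzene ring to a second benzene ring, with carbon at every flanking position. The origin of coordinates and energies is OrbMol v2, a neural network potential. My habit with a pair like this is to walk through one molecule at a time, edge by edge.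

Compound P first. Its benzene ring also carries, on the carbon bonded to C8, a fused imidazole and triazine pair with a tertiary alcohol on the triazine, and all of that sits away from the axis. Next to the axis of compound P, C8 bears a hydrogen, C1 bears a fluorine, N7 is bare and C5 bears a cyano group. Labels to keep handy: C3 is the cyano carbon, F6 the fluorine, H8 the hydrogen on the benzene ring. The thing to check next is who meets whom. At the transition state C1 of compound P faces N7 and C8 faces C5. The torsion C1-C9-C4-C5 of compound P is -179° at the saddle point. The twist about C9-C4 of compound P is about 45° at the start, 1° at the transition state and about 50° at the end. Follow each edge in turn. Where C1 of compound P passes N7, F6···N7 closes to 2.58 Å at the transition state. On the edge where C8 of compound P faces C5, the closest contact at the saddle point is H8···C3 at 2.17 Å. The framework around the axis is worth a glance as well. The angle C1-C9-C4 of compound P reads 123° at the saddle point, against 121° at the start and 121° at the end. C9-C4 of compound P is 1.48 Å at the start, 1.49 Å in the transition structure and 1.48 Å at the end. A word on the numbers before moving on. The potential imitates ωB97M-V with def2-TZVPD.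

Compound Q next. The ring holding C10 has an amide nitrogen on the carbon bonded to C10, and the amide leads out to a thiazole fused to a saturated ring with a secondary amine in it. Of the four atoms beside the axis of compound Q, C10 bears a cyano group, C12 bears a hydrogen, C14 bears a fluorine and C13 bears a fluorine. Here C17 is the cyano carbon, F11 and F15 are the fluorines, and H12 is the ring hydrogen. Same check of partners as before. In the flat form of compound Q C10 lines up with C13, and C12 with C14. The dihedral angle C10-C18-C16-C14 of compound Q measures 180° at the transition state. The angle between the two ring planes of compound Q goes from about 65° at the start to 0° at the transition state and to about 65° at the end. Now the edges. Where C10 of compound Q passes C13, the nearest approach is C17···F11 at 2.33 Å. Where C12 of compound Q passes C14, H12···F15 closes to 1.86 Å in the transition structure. Then the framework again. C18-C16 of compound Q moves from 1.48 Å through 1.52 Å in the transition structure to 1.48 Å. The angle C12-C18-C16 of compound Q is 121° at the start, 117° in the transition structure and 121° at the end.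

Now the energies. Values are gas-phase electronic energy, measured from the starting minimum. The calculation gives a 5.0 kcal/mol barrier for compound P and a barrier of 19.6 kcal/mol for compound Q. Each barrier comes from one starting conformer only. End minus start of compound P comes to 0.9 kcal/mol, and the two count as level. The end minus the start of compound Q comes to 0.1 kcal/mol, and the two count as level. Set side by side, the pair gives the comparison I was after. From compound P to compound Q the barrier goes up by 14.6 kcal/mol. Keep the whole structures in view as well. These molecules differ in more than the groups beside the axis. And a last item for the margin. Each molecule has a single computed saddle point here, and others may exist.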